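The methylcarbamoyl member: `COC(=O)C[C:4]#[N+:6][S-:7].CNC(=O)[CH:3]=[CH2:5]>>CNC(=O)[C@H:3]1[C:4](CC(=O)OC)=[N:6][S:7][CH2:5]1`. The methylthio member: `COC(=O)C[C:4]#[N+:6][S-:7].CS[CH:3]=[CH2:5]>>COC(=O)C[C:4]1=[N:6][S:7][CH2:5][C@@H:3]1SC`. The pair shown is made of two reactions of a single class: from left to right as drawn, a 1,3-dipolar cycloaddition of a nitrile sulfide to an alkene each time.

One swap, and it's on C3: the methylcarbamoyl member has a methylcarbamoyl group there, the methylthio member a methylthio group. Left-hand side of each: two separate molecules. One is the same in both members, a nitrile sulfide with C4 triple-bonded to N6 and N6 bonded to S7, a formal plus charge on N6, a formal minus charge on S7, and a methylene carrying the methyl ester on C4. The other is an alkene with a C3-C5 double bond, C5 being the unsubstituted methylene end. Right-hand side of each: one molecule, built on a five-membered ring of C3, C4, N6, S7 and C5. Two bonds form, C4-C3 and S7-C5, and the ring closes through them. C3-C5 drops to a single bond. C4-N6 is drawn triple on the left and double on the right. The formal charges on N6 and S7 are gone. The varied group sits directly on C3, an atom whose bonds change: on an alkene carbon at the left, on the ring carbon bonded to C4 and C5 at the right.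

One definition serves both members: right-hand side less left-hand side, taken between the separate, relaxed molecules of the two sides; what is compared throughout is the electronic reaction energy at B3LYP-D3(BJ)/def2-SVP; in the solvent model no structure is relaxed again: reactants and products stand as optimised in the gas phase; two reaction energies within 1.0 kcal/mol of each other are too close to call; otherwise the more negative one is named as the lower. Taken in the gas phase, the reaction energy is -51.8 kcal/mol in the methylcarbamoyl member's case and -48.6 kcal/mol in the methylthio member's; the difference comes to 3.2 kcal/mol, and the lower value belongs to the methylcarbamoyl member. For the reaction energy in a conductor-like polarizable continuum model of toluene the calculation returns -48.3 kcal/mol for the methylcarbamoyl member and -46.2 kcal/mol for the methylthio member, so that the methylcarbamoyl member lies 2.1 kcal/mol lower. On paper, the methylthio member's reaction forwards and the methylcarbamoyl member's backwards add up to an exchange, whose energy is the methylthio member's reaction energy less the methylcarbamoyl member's. As the medium changes, the methylcarbamoyl member's reaction energy shifts by +3.5 kcal/mol, the methylthio member's by +2.4 kcal/mol; the difference was +3.2 kcal/mol and becomes +2.1 kcal/mol: a change of 1.1 kcal/mol. For 1,131 pairs from 621 reactions of the class, the median shift of a reaction energy is 1.4 kcal/mol in size, the median change of a difference 0.4 kcal/mol; eight in ten differences change by 0.8 kcal/mol or less; a lower member is named in the gas phase in 879 pairs; in the conductor-like model of toluene that member stays lower in 854, gives way in 1, and the call is too close in 24; that count includes this pair. On a further pair from this class, estimate the difference in the conductor-like model of toluene by the one in the gas phase; eight times out of ten the two lie within 0.8 kcal/mol; in 854 of the 879 ranked pairs the lower member stays the same; for a single reaction energy the median shift is 1.4 kcal/mol, two times the difference's 0.4 kcal/mol or more; the counts compare one setting with the other and give no verdict on the continuum model. For this pair the rule is off by 1.1 kcal/mol, a miss outside the 0.8 kcal/mol that covers eight pairs in ten; the methylcarbamoyl member stays the lower member, in the gas phase and in the conductor-like model of toluene.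

How often such an estimate holds was counted on some computed cases of the class; for further cases it may hold less often.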